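Question: which bonds change in `COc1cccc([C:5](=[O:1])/[CH:6]=[C:4](/C)[O:9][CH:7]=O)c1>>COc1cccc(/[C:5]([O:1][CH:7]=O)=[CH:6]/[C:4](C)=[O:9])c1`, and what barrier does this step have?

The bond O1-C7 has to be made and the bond O9-C7 has to be broken. The step drawn here, read from left to right, is a 1,5-shift of an acyl group between the two oxygens of an enol ester of a 1,3-dicarbonyl compound.

In the reactant, C5 is a ketone carbon: it carries O1 as its carbonyl oxygen, an aryl ring and C6. The aryl ring is a benzene ring with a methoxy group meta to C5, and all its bonds stay as drawn. C6 bears one hydrogen and is doubly bonded to C4. C4 carries a methyl group and O9, and O9 is the enol oxygen that holds the formyl group. That formyl group consists of C7, the hydrogen on C7 and a doubly bonded oxygen that carries no label, since its bond to C7 stays as drawn. The oxygens O1 and O9 are linked through the three carbons C5, C6 and C4, and C7 is the atom that passes from one oxygen to the other.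

O1-C7 forms and O9-C7 breaks. Along the chain, C5-C6 rises to a double bond, C4-O9 rises to a double bond, O1-C5 drops to a single bond and C6-C4 drops to a single bond. The product carries the formyl group on O1, which is now the ester oxygen at C5. C5 keeps the aryl ring and is an enol carbon, joined to C6 by the new double bond. C4 is now the ketone carbon of an acetyl group, with O9 as its carbonyl oxygen.

Geometries from B3LYP-D3(BJ)/def2-SVP; on them electronic energies in the gas phase, barriers from the reactant at its lowest located minimum. From B3LYP-D3(BJ)/def2-SVP to B3LYP-D3(BJ)/def2-TZVP this step's barrier goes from 11.2 kcal/mol to 10.6 kcal/mol: by -0.6 kcal/mol. The class's own record, 160 steps computed alike: a median move of -0.1 kcal/mol, eight of ten from -0.5 kcal/mol to +0.7 kcal/mol: this step lies under the lower end of that span. Between B3LYP-D3(BJ)/def2-SVP and B3LYP-D3(BJ)/def2-TZVP the class's median move is small, -0.1 kcal/mol: on a next step of this class computed alike it is the allowance that counts: 0.8 kcal/mol around the barrier at B3LYP-D3(BJ)/def2-SVP with the median added, as in eight of ten or more of these steps. Held against this step: the sum, 11.1 kcal/mol, lies 0.5 kcal/mol from the barrier at B3LYP-D3(BJ)/def2-TZVP, 10.6 kcal/mol: inside the allowance.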